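I start with the ring where the bonds change, and I need the drawing for that: `C[B:8](C)[O:5][CH:3]=[CH2:1].CCOC[CH:4]=[O:9]>>CCOC[C@H:4]([CH2:1][CH:3]=[O:5])[O:9][B:8](C)C`. The step drawn here, read from left to right, is an aldol addition of a boron enolate to an aldehyde over a ring of six in which boron passes from the enolate's oxygen to the aldehyde's. Partner A is `[CH2:1]=[CH:3][O:5][B:8](C)C`, which bears C1, C3, O5 and B8, and partner B is `CCOC[CH:4]=[O:9]`, which bears C4 and O9.

Now I trace the ring. C1 is the methylene end of the carbon-carbon double bond, and it is joined to C3. C3 carries O5, O5 carries B8, and B8 carries two methyl groups. The aldehyde supplies C4 and O9, and C4 carries an ethoxymethyl group. I close the loop from O9 to B8 and from C4 to C1. That gives six atoms: C1, C3, O5, B8, O9, C4.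

Now the bookkeeping. C1-C4 forms. B8-O9 forms. O5-B8 breaks. That makes two bonds that form and one that breaks, all in the ring. C3-O5 rises to a double bond. C1-C3 drops to a single bond. O9-C4 drops to a single bond.

What does the ring look like at the saddle point? The calculation makes it a boat. The optimised structure has C1-C4 at 2.17 Å and B8-O9 at 1.55 Å and O5-B8 at 1.62 Å at the transition state. It also carries a single imaginary frequency of 255i cm-1. Which bond does that motion stretch? C1-C4 makes up 78% of the stretching of the three forming and breaking bonds in the imaginary mode.

Next I want a yardstick for the bonds. By bond order is meant the Wiberg bond order in the IAO basis, by charge the IAO charge, at B3LYP-D3(BJ)/def2-SVP. How far has each bond come? C1-C4 has covered 40% of the way to its product bond order at the transition state, and O5-B8 has covered 42% of the way to its product bond order. B8-O9 has covered 61% of the way to its product bond order. Do the three bonds move as one? Along the path C1-C4 and O5-B8 change together. B8-O9 is further along than O5-B8 at the transition state.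

Where on the path do I stand? On average the three forming and breaking bonds stand at 48% of their change in bond order at the transition state. This is a central transition state, and the path runs in one stage.

Which partner gives electrons? I look at the frontier orbitals: the gap from the HOMO of partner A to the LUMO of partner B at B3LYP-D3(BJ)/def2-SVP, 6.0 eV, is smaller than the gap from the HOMO of partner B to the LUMO of partner A at B3LYP-D3(BJ)/def2-SVP, 6.6 eV. I look at the charge too: partner B has given up 0.05 e of charge at the transition state.

Only now do I turn to the energy. Unless something else is named, barriers are counted from the complex of the two partners and given in enthalpy, in the gas phase, at ωB97M-V/def2-TZVP//B3LYP-D3(BJ)/def2-SVP. How high is the climb? The calculation gives a 21.8 kcal/mol barrier in enthalpy above the complex of the two partners at ωB97M-V/def2-TZVP//B3LYP-D3(BJ)/def2-SVP in the gas phase. Where does the step end? It ends with a reaction energy of -12.7 kcal/mol in enthalpy between the minima at the two ends of the path at ωB97M-V/def2-TZVP//B3LYP-D3(BJ)/def2-SVP in the gas phase.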